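`C[C:1](=[CH2:2])[CH2:8][O:4][S@@:9](=O)c1ccoc1`

Note to self: one saddle point, several honest numbers called the barrier, and they need keeping apart. The ring to hold in mind has five atoms, C2, C1, C8, O4 and S9, and the reaction as drawn shows where each of them sits: `C[C:1](=[CH2:2])[CH2:8][O:4][S@@:9](=O)c1ccoc1>>C[C:1]([CH2:2][S:9](=O)(c1ccoc1)=[O:4])=[CH2:8]`. As drawn, from left to right, this step is a [2,3] rearrangement of an allyl sulfinate to an allyl sulfone.

Walk round the atoms in the reactant. S9 is bonded to O4, O4 to C8 and C8 to C1, and C1 carries a methyl group and a double bond to the methylene end C2. S9 also holds a second oxygen and the furan ring, and the drawing leaves both of those attached. C2 and S9 are unbonded in the reactant, and that gap is what closes the ring. On the product side, C2-S9 forms and C8-O4 breaks. C1-C8 rises to a double bond, C2-C1 drops to a single bond, and O4-S9 rises to a double bond. O4 stays on sulfur throughout. The sulfur ends up holding two oxygens, the carbon C2 and the furan ring. The allyl unit has swapped ends: it was attached through C8 and is now attached through C2.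

Open questions. How high is the saddle point above the reactant? From which minimum does the count start, and what becomes of the figure if the starting point moves? What do other levels give on the very same structures? And where does the step end up in energy?

For these notes, unless the sentence names something else, read every energy as electronic energy at ωB97M-V/def2-TZVP on geometries from B3LYP-D3(BJ)/def2-SVP in the gas phase and every barrier as measured from the reactant at its lowest located minimum. The climb to the saddle point comes out as a 39.3 kcal/mol barrier at ωB97M-V/def2-TZVP//B3LYP-D3(BJ)/def2-SVP in the gas phase, in electronic energy, above the reactant at its lowest located minimum.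

Now the starting point. The minimum at the reactant end of the path is a starting point of its own. The count from that end of the path gives a 37.3 kcal/mol barrier at ωB97M-V/def2-TZVP//B3LYP-D3(BJ)/def2-SVP in the gas phase, in electronic energy, above the minimum at the reactant end of the path.

Next, the level of theory, with the structures left alone. Keeping the structures of the saddle point and of the minima on both sides as B3LYP-D3(BJ)/def2-SVP gave them, the barrier in electronic energy above the reactant at its lowest located minimum in the gas phase is 37.8 kcal/mol at B3LYP-D3(BJ)/def2-SVP, 44.6 kcal/mol at M06-2X/6-311+G(d,p), 44.5 kcal/mol at ωB97X-D/def2-SVP, 38.2 kcal/mol at ωB97X-D/def2-TZVP and 39.3 kcal/mol at ωB97M-V/def2-TZVP. Now each shift against the geometry's own level, one at a time. First, set against B3LYP-D3(BJ)/def2-SVP, M06-2X/6-311+G(d,p)//B3LYP-D3(BJ)/def2-SVP raises the barrier, counted from the reactant at its lowest located minimum, by 6.8 kcal/mol; both barriers are in electronic energy in the gas phase. Then, set against B3LYP-D3(BJ)/def2-SVP, ωB97X-D/def2-SVP//B3LYP-D3(BJ)/def2-SVP raises the barrier, counted from the reactant at its lowest located minimum, by 6.7 kcal/mol; both barriers are in electronic energy in the gas phase. Finally, set against B3LYP-D3(BJ)/def2-SVP, ωB97X-D/def2-TZVP//B3LYP-D3(BJ)/def2-SVP moves the barrier, counted from the reactant at its lowest located minimum, by 0.4 kcal/mol: the two values count as about the same; both barriers are in electronic energy in the gas phase.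

Last question: where the step leads. The step comes with a reaction energy of 2.8 kcal/mol at B3LYP-D3(BJ)/def2-SVP in the gas phase, in electronic energy, between the minima at the two ends of the path. It also comes with a reaction energy of -11.5 kcal/mol at ωB97M-V/def2-TZVP//B3LYP-D3(BJ)/def2-SVP in the gas phase, in electronic energy, between the minima at the two ends of the path.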